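The groups around the reacting atoms can be read straight from the reaction as drawn: `C[C:9](=[O:2])[N-:4][N+:3]#[C:7]c1cccc(F)c1>>C[c:9]1[o:2][c:7](-c2cccc(F)c2)[n:3][n:4]1`. As drawn, from left to right, this step is a ring closure of an N-acyl nitrile imine to a 1,3,4-oxadiazole. The reactant holds its reacting atoms in one open chain, running O2, C9, N4, N3, C7. At one end of this chain stands the acetyl group: C9 bears the methyl group, is double-bonded to O2 and is singly bonded to N4. At the other end, C7 bears a phenyl ring with a fluorine atom meta to the point of attachment, and C7 is triply bonded to N3. Between these ends, N4 carries a formal negative charge and N3 a formal positive charge, and a nitrogen-nitrogen single bond joins them. The molecule as a whole is neutral. O2 has C9 as its one bonded neighbour, and C7 has no bond to oxygen in the reactant.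

C7-O2 forms, joining the two ends of the chain, and it is the one new bond of the step. No bond breaks as drawn, and no hydrogen atom changes place. Three drawn bonds change their order. C9-O2 drops to a single bond. N4-C9 rises to a double bond. C7-N3 drops from a triple to a double bond. The product is new in its five-membered ring of one oxygen, two nitrogen and two carbon atoms, free of formal charges. The methyl group stands on C9 and the fluorophenyl ring on C7, and these two carbons now flank O2 as ring atoms.

Counted from the reactant at its lowest located minimum; in this class one molecule passes through the saddle point; all at B3LYP-D3(BJ)/def2-SVP in the gas phase, the geometries and harmonic frequencies too. Zero-point energy is what a molecule's vibrations keep at absolute zero; a barrier takes in its change from starting point to saddle point. The barrier goes from 6.0 kcal/mol in electronic energy to 5.7 kcal/mol with zero-point energy: by -0.3 kcal/mol. In the 97 reactions counted for this class the median correction is -0.4 kcal/mol, four in five from -0.5 kcal/mol to -0.3 kcal/mol. For a further reaction of the class: its electronic barrier less 0.4 kcal/mol, margin 0.1 kcal/mol: enough in at least four of five counted reactions. For this reaction the median correction gives 5.6 kcal/mol, the computed barrier 5.7 kcal/mol: a gap of 0.1 kcal/mol, inside the margin.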